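`[BH3-:3][NH3+:4].C1COC([C:6](C2CC2)=[O:8])O1>>[BH2:3][NH2:4].C1COC([C@@H:6](C2CC2)[OH:8])O1`

`[BH3-:3][NH3+:4].FC(F)[C:6](C1CC1)=[O:8]>>[BH2:3][NH2:4].FC(F)[C@H:6](C1CC1)[OH:8]`

The two reactions shown share their class: either one, taken from left to right as drawn, is a transfer of two hydrogens from an amine borane to a carbonyl group.

The single change between the two structures is the group on C6: a 1,3-dioxolan-2-yl ring in the 1,3-dioxolan-2-yl member, a difluoromethyl group in the difluoromethyl member. On the left-hand side of each reaction stand two molecules: the amine borane, with H3 on B3 and H4 on N4, and a ketone whose carbonyl carbon C6 bears a cyclopropyl ring and the changed group. On the right-hand side stand a compound of B3 and N4 that carries neither H3 nor H4, and a secondary alcohol. In both reactions the right-hand side has two bonds that the left-hand side has not, H3-C6 and H4-O8, and two bonds of the left-hand side are gone, B3-H3 and H4-N4. C6-O8 is a double bond on the left-hand side and a single bond on the right-hand side. The changed group is bonded directly to C6 on both sides, an atom whose bonds change. In the 1,3-dioxolan-2-yl member the point of attachment is the ring carbon between the two ring oxygens; in the difluoromethyl member it is the carbon bearing both fluorines. The two ring oxygens and the two fluorines each stand two bonds from C6.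

The reaction energies compared are electronic ones, for the gas phase; a difference of 1.0 kcal/mol or less is too close to call; above that, the lower reaction energy is the more negative or less positive one; both reaction energies are defined alike: the difference between the separate, relaxed molecules of the two sides, with the left-hand side subtracted; at neither level is a structure relaxed again: reactants and products stand as optimised at B3LYP-D3(BJ)/def2-SVP. At B3LYP-D3(BJ)/def2-SVP the 1,3-dioxolan-2-yl member shows a reaction energy of -21.4 kcal/mol, the difluoromethyl member one of -22.3 kcal/mol, 0.9 kcal/mol from each other: no lower member is named. The 1,3-dioxolan-2-yl member's reaction energy at ωB97M-V/def2-TZVP amounts to -22.8 kcal/mol, the difluoromethyl member's to -24.0 kcal/mol, so that the difluoromethyl member lies 1.2 kcal/mol lower. The difference, the difluoromethyl member's reaction energy less the 1,3-dioxolan-2-yl member's, is itself a reaction energy: that of a formal exchange, the difluoromethyl member's reaction run forwards and the 1,3-dioxolan-2-yl member's run backwards. As the level changes, the 1,3-dioxolan-2-yl member's reaction energy shifts by -1.4 kcal/mol, the difluoromethyl member's by -1.7 kcal/mol; with its sign, the difference is -0.9 kcal/mol before and -1.2 kcal/mol after the change, 0.3 kcal/mol apart. The count for this class covers 271 pairs built from 249 reactions: by size, reaction energies shift by 1.7 kcal/mol in the median and differences change by 0.5 kcal/mol; eight in ten differences change by no more than 1.3 kcal/mol; 198 pairs can be ranked at B3LYP-D3(BJ)/def2-SVP, and at ωB97M-V/def2-TZVP the ranking is unchanged in 183, reversed in none and lost, as too close, in 15; this pair is one of the pairs counted for the class. For one more pair from the class, estimate the difference at ωB97M-V/def2-TZVP by the one at B3LYP-D3(BJ)/def2-SVP; eight times out of ten the two lie within 1.3 kcal/mol; of the 198 ranked pairs the ranking survives in 183; for a single reaction energy the median shift is 1.7 kcal/mol: at least twice a difference's 0.5 kcal/mol; the 1.3 kcal/mol reflects how the differences scatter, not how accurate either level is. Carried over unchanged, this pair's difference would be off by 0.3 kcal/mol, within the 1.3 kcal/mol allowed; no ranking can be given at B3LYP-D3(BJ)/def2-SVP; at ωB97M-V/def2-TZVP the difluoromethyl member is the lower.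

How often such an estimate holds was counted on some computed cases of the class; for further cases it may hold less often.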